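`C[CH:1]1[NH:6][CH2:4][CH:7](N)[CH2:3]1`

Two ring bonds have to go in this step: C1-C3 breaks and C7-C4 breaks. The starting material `C[CH:1]1[NH:6][CH2:4][CH:7](N)[CH2:3]1` is a saturated ring of five atoms, made up of C1, N6, C4, C7 and C3. C1 carries a methyl group, C7 carries an amino group, and N6 is the ring nitrogen, bonded to C1 on one side and to C4 on the other. Cutting the two bonds named divides the ring into two fragments. One holds C1, N6 and C4 and is drawn as `C[CH-:1][NH+:6]=[CH2:4]`, with a formal negative charge on C1 and a formal positive charge on N6; in it N6-C4 rises to a double bond. The other holds C7 and C3 and is drawn as `N[CH:7]=[CH2:3]`; in it C7-C3 rises to a double bond. At the saddle point the reacting atoms form a ring of five atoms.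

The structures say which bonds change, and they leave the energetic questions open. How high does the saddle point lie above the ring compound? What does the pair of fragments cost against the ring? And how much do these numbers move when the same structures are evaluated at another level? The saddle point and the minima on both sides were optimised at B3LYP-D3(BJ)/def2-SVP, and every other level enters as a single point on those structures. As for the convention, energies are given in electronic energy at B3LYP-D3(BJ)/def2-SVP in the gas phase, unless something else is named, and a barrier is counted from the minimum at the reactant end of the path.

At the level of the optimisation itself, the cleavage has a 62.8 kcal/mol barrier in electronic energy above the minimum at the reactant end of the path at B3LYP-D3(BJ)/def2-SVP in the gas phase. The fragments are then reached with a reaction energy in electronic energy between the minima at the two ends of the path at B3LYP-D3(BJ)/def2-SVP in the gas phase that comes to 53.5 kcal/mol.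

The nearest relative by name is taken next. Here the calculation finds a 63.0 kcal/mol barrier in electronic energy above the minimum at the reactant end of the path at B3LYP/def2-SVP//B3LYP-D3(BJ)/def2-SVP in the gas phase, and in electronic energy in the gas phase, the change from B3LYP-D3(BJ)/def2-SVP to B3LYP/def2-SVP//B3LYP-D3(BJ)/def2-SVP moves the barrier, counted from the minimum at the reactant end of the path, by 0.2 kcal/mol, which counts as about the same. For the two ends of the path this level yields a reaction energy in electronic energy between the minima at the two ends of the path at B3LYP/def2-SVP//B3LYP-D3(BJ)/def2-SVP in the gas phase that comes to 50.9 kcal/mol.

The third level carries another name in both of its parts. It assigns the same saddle point a 69.7 kcal/mol barrier in electronic energy above the minimum at the reactant end of the path at M06-2X/def2-TZVP//B3LYP-D3(BJ)/def2-SVP in the gas phase. Set against the starting value, in electronic energy in the gas phase, the change from B3LYP-D3(BJ)/def2-SVP to M06-2X/def2-TZVP//B3LYP-D3(BJ)/def2-SVP raises the barrier, counted from the minimum at the reactant end of the path, by 6.9 kcal/mol. The accompanying result for the fragments is a reaction energy in electronic energy between the minima at the two ends of the path at M06-2X/def2-TZVP//B3LYP-D3(BJ)/def2-SVP in the gas phase that comes to 60.9 kcal/mol.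

The fourth level completes the set. For the fragments it returns a reaction energy in electronic energy between the minima at the two ends of the path at ωB97M-V/def2-TZVP//B3LYP-D3(BJ)/def2-SVP in the gas phase that comes to 64.5 kcal/mol. The ring opening comes out with a 73.3 kcal/mol barrier in electronic energy above the minimum at the reactant end of the path at ωB97M-V/def2-TZVP//B3LYP-D3(BJ)/def2-SVP in the gas phase. What is shown concerns these four levels and this one saddle point, and for the final comparison, in electronic energy in the gas phase, the change from B3LYP-D3(BJ)/def2-SVP to ωB97M-V/def2-TZVP//B3LYP-D3(BJ)/def2-SVP raises the barrier, counted from the minimum at the reactant end of the path, by 10.5 kcal/mol.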